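Study notes, one step to keep straight: `C/[N:7]=[CH:6]/[CH:5]=[C:9](/Oc1ccccc1)[CH3:4]>>C[NH:7]/[CH:6]=[CH:5]\[C:9](Oc1ccccc1)=[CH2:4]`.

The forecaster pictured H4 having to bridge the two ends of an open chain, C4 on one side and N7 on the other.

Reading the drawing: H4 is on the methyl carbon C4, which is attached to C9. C9 also carries the phenoxy group and is double-bonded to C5, C5 is single-bonded to C6, and C6 is double-bonded to the imine nitrogen N7, which bears a methyl group. In the product the former H4 stands on N7 and C4 is a terminal methylene. H4-C4 breaks and H4-N7 forms. C4-C9 and C5-C6 each rise to a double bond, while C9-C5 and C6-N7 each drop to a single bond.

The step drawn here, read from left to right, is a [1,5] sigmatropic shift of hydrogen from a methyl group, cis to the imine carbon and facing the lone pair of nitrogen, to the nitrogen of a 1-azadiene, giving a dienamine.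

The forecaster reasoned that the two ends would lie far apart in the relaxed chain. It reasoned that the chain would have to curl into a helical shape to bring them within reach of H4. It thought that the step would then have to pay for partly breaking a strong bond, H4-C4, with only partial formation of H4-N7. The forecaster argued that nitrogen at the end of the chain should ease the barrier somewhat, since its lone pair would stabilize the developing polarization and the forming bond to nitrogen would be comparatively strong. It expected the phenoxy group on C9 to stabilize the new double bond between C9 and C4. The forecaster guessed a figure for the barrier from these costs and gains. It expected reactant and product to be close in energy. It concluded that the transition state should be nearly symmetric in its bond lengths. The forecaster guessed a length for H4-C4 and a length for H4-N7. It expected the transition state to be central.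

Now the calculation, geometry before energy. Where does H4 stand along the way? The reactant has an H4-C4 distance of 1.10 Å at the reactant end of the path. The optimised saddle point has an H4-C4 distance of 1.42 Å at the transition state. The forecast of 1.40 Å for H4-C4 is 0.02 Å shorter than the calculated value and counts as a hit. On the nitrogen side, the saddle point has an H4-N7 distance of 1.31 Å. The forecast of 1.35 Å for H4-N7 is 0.04 Å longer than the calculated value and counts as a hit. The finished bond has an H4-N7 distance of 1.02 Å at the product end of the path.

A note on convention before going on: bond orders are Wiberg bond orders in the IAO basis and charges are IAO charges, at B3LYP-D3(BJ)/def2-SVP. What happens to the atoms at the two ends of the transfer? The migrating atom carries 0.14 e on H4 at the reactant end of the path and 0.22 e on H4 at the transition state. The carbon end carries -0.41 e on C4 at the reactant end of the path and -0.50 e on C4 at the transition state. The nitrogen end carries -0.29 e on N7 at the reactant end of the path and -0.27 e on N7 at the transition state.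

And the bonds themselves? The migrating hydrogen is shared between H4-C4 with a bond order of 0.43 and H4-N7 with a bond order of 0.45. In the chain, the bonds drawn single in the reactant appear as C4-C9 with a bond order of 1.30 and C5-C6 with a bond order of 1.34. The bonds drawn double there appear as C9-C5 with a bond order of 1.39 and C6-N7 with a bond order of 1.54. How far have the two bonds to H4 come? H4-C4 stands at 55% of its change in bond order, and H4-N7 stands at 51% of its change in bond order. On average the two forming and breaking bonds stand at 53% of their change in bond order. H4-C4 and H4-N7 are about equally far along at the transition state. The path runs in one stage. On the look of the transition state, the blind forecast that the transition state would be central holds: this is a central transition state.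

Last question: what does all this cost? Energies are given in electronic energy with zero-point energy at B3LYP-D3(BJ)/def2-TZVP//B3LYP-D3(BJ)/def2-SVP in the gas phase and a barrier is counted from the reactant at its lowest located minimum, unless something else is named. The two ends of the path are separated by a reaction energy of 2.9 kcal/mol between the reactant and the product, each at its lowest located minimum, in electronic energy with zero-point energy at B3LYP-D3(BJ)/def2-TZVP//B3LYP-D3(BJ)/def2-SVP in the gas phase. The climb itself comes out as a barrier of 23.5 kcal/mol above the reactant at its lowest located minimum, in electronic energy with zero-point energy at B3LYP-D3(BJ)/def2-TZVP//B3LYP-D3(BJ)/def2-SVP in the gas phase. The blind forecast of 33.0 kcal/mol for the barrier in electronic energy with zero-point energy above the reactant at its lowest located minimum at B3LYP-D3(BJ)/def2-TZVP//B3LYP-D3(BJ)/def2-SVP in the gas phase lies 9.5 kcal/mol over the calculated value.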